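`COC(=O)c1ccc([C-:2]([CH:1]=[CH2:8])[N+:3]#[C:5]C)cc1`

Three substituents sit on the carbanion carbon C2 in the reaction `COC(=O)c1ccc([C-:2]([CH:1]=[CH2:8])[N+:3]#[C:5]C)cc1>>COC(=O)c1ccc([C:2]2=[CH:1][CH2:8][C:5](C)=[N:3]2)cc1`: a benzene ring, a vinyl group and the nitrogen N3. The benzene ring bears a methyl ester group para to C2. The vinyl group consists of C1, which carries one hydrogen, and the methylene end C8. N3 is joined by a triple bond to C5, and C5 bears a methyl group. The reactant is open-chain in its reacting part and neutral overall, with a formal negative charge on C2 and a formal positive charge on its neighbour N3. The atoms C8, C1, C2, N3 and C5 are bonded in that sequence, with C8 and C5 at its two ends. The reaction joins these ends: the C5-C8 bond forms, and no bond breaks. In the same step, C1-C8 drops to a single bond, C2-C1 rises to a double bond, and the triple bond C5-N3 becomes a double bond. Both formal charges disappear. The product has a new ring of five atoms, four carbons and one nitrogen. C8 is now a ring methylene carbon between C1 and C5.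

Of this reaction's class 42 reactions are computed by us and summarised on a card (the numbers of one class's reactions, counted together); each is, as drawn, a 1,5-electrocyclisation of a C-vinyl nitrile ylide; without exception they start from a C-vinyl nitrile ylide with methyl on the nitrile carbon and a second group on the carbanion carbon. Energies are electronic energies at ωB97M-V/def2-TZVP//B3LYP-D3(BJ)/def2-SVP in the gas phase; a barrier counts from the minimum at the reactant end of the path. 8.9 kcal/mol is the card's median barrier, and 7.8 kcal/mol to 9.3 kcal/mol holds eight of ten of its barriers. On its own members, one left out at a time, the card's estimate errs by 0.4 kcal/mol on the mean and stays within two kcal/mol for 98% of them. This reaction's own estimate, made without it, is 8.9 kcal/mol. 9.0 kcal/mol is the barrier from this reaction's own calculation. This barrier lies inside the span in which eight of ten of the card's barriers lie. At 0.1 kcal/mol too low, the estimate's miss is smaller than the card's mean error of 0.4 kcal/mol. At the saddle point, C5-C8 spans 2.41 Å to 2.47 Å over the card's middle eight tenths, is estimated at 2.43 Å and calculated at 2.42 Å.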